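`C[N-:5][N+:8]#[C:6]C(F)(F)F.C[C:1]#[C:2]C(F)F`

Notes to self on this step. In the first partner, N5 carries a methyl group, C6 carries a trifluoromethyl group, and N8 stands between them. In the second partner, the triple bond runs from C1, which bears a methyl group, to C2, which bears a difluoromethyl group. The reaction as drawn: `C[N-:5][N+:8]#[C:6]C(F)(F)F.C[C:1]#[C:2]C(F)F>>C[n:5]1[n:8][c:6](C(F)(F)F)[c:1](C)[c:2]1C(F)F`. The step drawn here, read from left to right, is a 1,3-dipolar cycloaddition of a nitrile imine to an alkyne. C6-C1 forms and N5-C2 forms, and the drawn product closes a five-membered ring of N5, N8, C6, C1 and C2.

From the structures one would expect the trifluoromethyl group to make the dipole electron-poor. The difluoromethyl group should do the same to the alkyne, and the methyl group should enrich it only mildly. The forecaster reasoned that neither partner was strongly nucleophilic, so the frontier-orbital match should be moderate. The forecaster thought nitrile imines intrinsically reactive, and bending both linear partners toward the ring should cost some distortion energy. For the overall energy change, the forecaster reasoned that two pi bonds would be traded for two new single bonds and a delocalized six-electron ring. It expected the substituents to change that energy only slightly.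

Now a number for the climb. What follows is electronic energy at ωB97M-V/def2-TZVP on geometries from B3LYP-D3(BJ)/def2-SVP in the gas phase, with each barrier counted from the complex of the two partners, wherever nothing else is named. The calculation finds a barrier of 11.7 kcal/mol in electronic energy above the complex of the two partners at ωB97M-V/def2-TZVP//B3LYP-D3(BJ)/def2-SVP in the gas phase. The blind forecast of 13.0 kcal/mol for the barrier in electronic energy above the complex of the two partners at ωB97M-V/def2-TZVP//B3LYP-D3(BJ)/def2-SVP in the gas phase came out 1.3 kcal/mol too high, which counts as a hit.

Next, the kind of energy. Zero-point energy brings a barrier of 11.8 kcal/mol in electronic energy with zero-point energy above the complex of the two partners at ωB97M-V/def2-TZVP//B3LYP-D3(BJ)/def2-SVP in the gas phase. Enthalpy comes to a barrier of 10.8 kcal/mol in enthalpy above the complex of the two partners at ωB97M-V/def2-TZVP//B3LYP-D3(BJ)/def2-SVP in the gas phase. With every vibration harmonic, the step has a barrier of 14.7 kcal/mol in free energy (harmonic, 1 atm) above the complex of the two partners at ωB97M-V/def2-TZVP//B3LYP-D3(BJ)/def2-SVP in the gas phase. Change the standard state and the step has a barrier of 14.7 kcal/mol in free energy (harmonic, 1 M) above the complex of the two partners at ωB97M-V/def2-TZVP//B3LYP-D3(BJ)/def2-SVP in the gas phase.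

The treatment of low modes after Grimme gives each vibration an entropy between that of a harmonic oscillator and that of a free rotor, the softer the vibration the closer to the rotor, while zero-point energy and enthalpy stay harmonic. With this treatment the computed value is a barrier of 13.4 kcal/mol in free energy (low modes after Grimme, 1 atm) above the complex of the two partners at ωB97M-V/def2-TZVP//B3LYP-D3(BJ)/def2-SVP in the gas phase. The other standard state gives a barrier of 13.4 kcal/mol in free energy (low modes after Grimme, 1 M) above the complex of the two partners at ωB97M-V/def2-TZVP//B3LYP-D3(BJ)/def2-SVP in the gas phase.

Now other levels on the same structures. With the saddle point and the minima on both sides kept as optimised at B3LYP-D3(BJ)/def2-SVP, the barrier in electronic energy above the complex of the two partners in the gas phase comes to 9.2 kcal/mol at B3LYP-D3(BJ)/def2-SVP, 10.4 kcal/mol at B3LYP/6-31G(d), 8.0 kcal/mol at B3LYP-D3(BJ)/6-31G(d), 13.1 kcal/mol at M06-2X/def2-TZVP and 11.7 kcal/mol at ωB97M-V/def2-TZVP. Taking the differences one at a time, with B3LYP-D3(BJ)/def2-SVP as the reference, B3LYP/6-31G(d)//B3LYP-D3(BJ)/def2-SVP gives a barrier, counted from the complex of the two partners, that is 1.2 kcal/mol higher, in electronic energy in the gas phase, and with B3LYP-D3(BJ)/def2-SVP as the reference, B3LYP-D3(BJ)/6-31G(d)//B3LYP-D3(BJ)/def2-SVP gives a barrier, counted from the complex of the two partners, that is 1.2 kcal/mol lower, in electronic energy in the gas phase. With B3LYP-D3(BJ)/def2-SVP as the reference, M06-2X/def2-TZVP//B3LYP-D3(BJ)/def2-SVP gives a barrier, counted from the complex of the two partners, that is 3.9 kcal/mol higher, in electronic energy in the gas phase.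

Solvent comes last. Going from the gas phase to a conductor-like polarizable continuum model of acetonitrile at B3LYP-D3(BJ)/def2-SVP, in electronic energy, moves the barrier, counted from the complex of the two partners, by 1.0 kcal/mol: the two values count as about the same, and going from the gas phase to the SMD (solvation model based on density) continuum model of acetonitrile at B3LYP-D3(BJ)/def2-SVP, in electronic energy, raises the barrier, counted from the complex of the two partners, by 1.1 kcal/mol. For toluene, going from the gas phase to a conductor-like polarizable continuum model of toluene at B3LYP-D3(BJ)/def2-SVP, in electronic energy, moves the barrier, counted from the complex of the two partners, by 0.6 kcal/mol: the two values count as about the same, and going from the gas phase to the SMD (solvation model based on density) continuum model of toluene at B3LYP-D3(BJ)/def2-SVP, in electronic energy, moves the barrier, counted from the complex of the two partners, by 0.7 kcal/mol: the two values count as about the same.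

That leaves where the step leads. The step has a reaction energy that comes to -107.7 kcal/mol in electronic energy between the minima at the two ends of the path at B3LYP-D3(BJ)/def2-SVP in the gas phase. It also has a reaction energy that comes to -110.9 kcal/mol in electronic energy between the minima at the two ends of the path at ωB97M-V/def2-TZVP//B3LYP-D3(BJ)/def2-SVP in the gas phase. The blind forecast of -80.0 kcal/mol for the reaction energy in electronic energy between the minima at the two ends of the path at ωB97M-V/def2-TZVP//B3LYP-D3(BJ)/def2-SVP in the gas phase came out 30.9 kcal/mol too high.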